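The forecaster could see two drawn structures, the list of bonds that change, and the level and medium of the calculation. It saw no energy, no length and no bond order. The reactant is `C/[N:5]=[N:9]/[C:2](N)=[CH:8]\O`, an open chain in which C8, C2, N9 and N5 follow one another. C8 bears a hydroxyl group, C2 an amino group and N5 a methyl group. The product is `C[N:5]1[N:9]=[C:2](N)[CH:8]1O`, a ring of four atoms.

What must happen can be read off the drawings. C8-N5 forms, and that closes the ring. C2-C8 drops to a single bond, C2-N9 rises to a double bond, and N9-N5 drops to a single bond.

How did the forecaster go from there to a transition state? The forecaster reasoned that closing a conjugated chain to a four-membered ring should cost energy. It reasoned that the open chain would give up its conjugation on closure. An energy-consuming step, the forecaster argued, should have a transition state that looks like the product, and it expected the new bond to be correspondingly short there.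

And the barrier? The forecaster thought that the amino and hydroxyl groups would push electrons toward the azo end of the chain (mistakenly for the amino group, which in the open chain pushes them toward C8). It expected this to take something off the cost of an unsubstituted closure of the same kind. The forecaster judged that the price of turning the chain ends out of conjugation would remain.

Now the calculation, beginning with the geometry of the saddle point. The reacting atoms form a ring of four atoms there, and the optimised structure has C8-N5 measuring 2.17 Å at the transition state, against C8-N5 measuring 1.50 Å at the product end of the path. On that distance, the blind forecast of 1.95 Å for C8-N5 at the transition state is 0.22 Å shorter than the calculated value.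

How far have the bonds come at this point? A convention is needed for the answer: by bond order is meant the Wiberg bond order in the IAO basis, by charge the IAO charge, at B3LYP-D3(BJ)/def2-SVP. The new bond shows a C8-N5 bond order of 0.48 at the transition state, and C8-N5 has made 46% of its change in bond order. Around the ring the calculation finds a C2-C8 bond order of 1.17, a C2-N9 bond order of 1.47 and an N9-N5 bond order of 1.32. As for the course of these changes, along the path the bonds change in one stage. The blind forecast that the transition state would be late does not hold: the transition state is central.

What remains is the height of the saddle point. For the energies, the level is ωB97M-V/def2-TZVP//B3LYP-D3(BJ)/def2-SVP in the gas phase and the energies are given in electronic energy, unless something else is named; a barrier is counted from the minimum at the reactant end of the path. The two ends of the path are separated by a 6.4 kcal/mol reaction energy in electronic energy between the minima at the two ends of the path at ωB97M-V/def2-TZVP//B3LYP-D3(BJ)/def2-SVP in the gas phase. The climb comes out as a barrier in electronic energy above the minimum at the reactant end of the path at ωB97M-V/def2-TZVP//B3LYP-D3(BJ)/def2-SVP in the gas phase that comes to 45.7 kcal/mol. Set beside this number, the blind forecast of 42.0 kcal/mol for the barrier in electronic energy above the minimum at the reactant end of the path at ωB97M-V/def2-TZVP//B3LYP-D3(BJ)/def2-SVP in the gas phase lies 3.7 kcal/mol under the calculated value.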